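Let us stand at the reactant end of the path, where every bond is still as drawn. You are looking at `CN(O)[C:2]1(C)[O:1][N:5]=[CH:4]1`. Trace the ring with me: O1 is bonded to C2, C2 to C4, C4 to N5, and N5 back to O1. That makes a ring of four atoms. C2 carries two groups outside the ring, a methyl group and a nitrogen that bears a methyl group and a hydroxyl group. C4 carries a hydrogen and is drawn with a double bond to N5.

Now look at the product, `CN(O)/[C:2](C)=[CH:4]/[N:5]=[O:1]`. The ring is gone and the four labelled atoms lie in an open chain. What has to happen to get there? One bond of the ring, C2-O1, breaks. The other three ring bonds stay, but the drawing redistributes them. C2-C4 rises to a double bond. C4-N5 drops to a single bond. N5-O1 rises to a double bond, so that O1 ends as the oxygen of a nitroso group. The substituents on C2 come through untouched. All four reacting atoms are the ring atoms themselves, so the transition state has them in a ring of four.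

That leaves you with questions that the drawings cannot settle. How long is C2-O1 at different places on the way? Where on the way does the transition state lie? How high is it? Does the path pause anywhere between ring and chain?

We need two conventions to go on. For the bonds, charges are IAO charges and bond orders are Wiberg bond orders in the IAO basis. For the heights, energies are given in electronic energy at B3LYP-D3(BJ)/def2-SVP in the gas phase, unless something else is named, and a barrier is counted from the minimum at the reactant end of the path.

Take the question of a pause to begin with: the path runs in one stage.

Now walk along it and keep your eye on one thing, the distance between the carbon that holds the substituents and the ring oxygen. The calculation finds that at 25% of the stretch of the path in which the bonds change the electronic energy at B3LYP-D3(BJ)/def2-SVP in the gas phase is 5.5 kcal/mol above the minimum at the reactant end of the path, with C2-O1 at 1.61 Å (bond order 0.73).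

What do you look at next? The same bond again, and this time ask where its own change reaches the midpoint. According to the calculation, C2-O1 is half changed at 55% of the stretch of the path in which the bonds change.

And the top of the path, where is that? The calculation places it as follows: the transition state comes at 76% of that stretch. As a verdict on its character, judged by how far the bond changes have come, the transition state is late.

Go on beyond the top, almost to the end of the stretch, and look once again at the separation of carbon and oxygen and at what remains of their bond. There the calculation shows that at 98% of the stretch of the path in which the bonds change the electronic energy at B3LYP-D3(BJ)/def2-SVP in the gas phase is 10.7 kcal/mol above the minimum at the reactant end of the path, with C2-O1 at 2.41 Å (bond order 0.13).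

One question is left. How high is the top itself? For the path you have just walked, the calculation gives a barrier in electronic energy above the minimum at the reactant end of the path at B3LYP-D3(BJ)/def2-SVP in the gas phase that comes to 12.7 kcal/mol. On the same geometries, a second treatment of the energy gives a barrier in electronic energy above the minimum at the reactant end of the path at ωB97M-V/def2-TZVP//B3LYP-D3(BJ)/def2-SVP in the gas phase that comes to 19.4 kcal/mol.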